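Student: In this cyano-substituted five-membered ring, how does the hydrogen get from one ring carbon to its neighbour, and where along the way does the energy peak?

Start with the drawing of the reactant, `N#C[C@H:2]1[CH:1]=[CH:5][CH:4]=[CH:8]1`. C2 is the one saturated carbon of the ring. It carries the cyano group and the hydrogen H2, and its two ring neighbours are C1 and C8. Each of these neighbours is drawn with a double bond, C1 to C5 and C8 to C4, and C5 is joined to C4 to complete the ring of five carbons. In the product, `N#C[C:2]1=[CH:1][CH:5]=[CH:4][CH2:8]1`, the former H2 stands on C8, which is now the saturated carbon, and the cyano group sits on a carbon with a double bond.

Two bonds to hydrogen are involved: H2-C2 breaks and H2-C8 forms. The ring pattern moves along with them. C2-C1 rises to a double bond and C5-C4 rises to a double bond. C1-C5 drops to a single bond and C4-C8 drops to a single bond.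

What would one expect from the structures alone? The forecaster reasoned that C2 and C8 are directly bonded, so the hydrogen should have only a small arc to travel. It thought that a shift of this kind should pass through a single transition state with no intermediate, so the path was expected to run in one stage. The forecaster pictured the hydrogen as held by both carbons at once at the top, so the two bonds to H2 should change together. The forecaster argued that the two ring positions look nearly equivalent, so the transition state was guessed to be central. In the forecaster's view the cyano group should steady the transition state somewhat, and the guessed barrier took that into account.

Now walk the path. Two conventions are needed: what follows is electronic energy at B3LYP-D3(BJ)/def2-SVP in the gas phase wherever nothing else is named, with each barrier counted from the minimum at the reactant end of the path, and bond orders are Wiberg bond orders in the IAO basis.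

Look at where H2 stands between its two carbons on the reactant side of the stretch: 24% into the stretch of the path in which the bonds change, the electronic energy at B3LYP-D3(BJ)/def2-SVP in the gas phase stands at 16.1 kcal/mol above the minimum at the reactant end of the path; H2-C8 is 1.61 Å long (bond order 0.13), H2-C2 is 1.16 Å long (0.72).

Next, keep your eye on the same two distances close to the top of the profile: 51% into that stretch the energy stands at 22.6 kcal/mol; H2-C8 is 1.31 Å long (bond order 0.45), H2-C2 is 1.32 Å long (0.41).

How high is the top itself? The calculation gives a barrier of 22.7 kcal/mol in electronic energy above the minimum at the reactant end of the path at B3LYP-D3(BJ)/def2-SVP in the gas phase. On the same geometries, the second method gives a barrier of 24.7 kcal/mol in electronic energy above the minimum at the reactant end of the path at ωB97M-V/def2-TZVP//B3LYP-D3(BJ)/def2-SVP in the gas phase. On the height, the blind forecast of 25.0 kcal/mol for the barrier in electronic energy above the minimum at the reactant end of the path at B3LYP-D3(BJ)/def2-SVP in the gas phase came out 2.3 kcal/mol too high.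

On the course of the path, the blind forecast that the path would run in one stage holds: along the path the bonds change in one stage. As for the place of the top, the forecast that the transition state would be central holds: judged by how far the bond changes have come, the transition state is central. On the sequence of the two bonds to H2, the forecast that the two bonds would change together along the path is left without a verdict here.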